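`O=C1CC[N+:7](=[CH2:6])[N-:4]1.CCC[CH:2]=[CH2:5]>>CCC[C@H:2]1[CH2:6][N:7]2CCC(=O)[N:4]2[CH2:5]1`

`O=C1CC[N+:7](=[CH2:6])[N-:4]1.COB(OC)[CH:2]=[CH2:5]>>COB(OC)[C@@H:2]1[CH2:6][N:7]2CCC(=O)[N:4]2[CH2:5]1`

The two reactions shown share their class: either one, taken from left to right as drawn, is a 1,3-dipolar cycloaddition of an azomethine imine to an alkene.

The propyl member and the dimethoxyboryl member have the same azomethine imine on the left-hand side, `[CH2:6]=[N+:7]1CCC(=O)[N-:4]1`: a five-membered ring with two adjacent nitrogens, one carrying the positive charge and a methylene end, the other carrying the negative charge and joined to the carbonyl carbon. Beside it stands a terminal alkene, `[CH2:5]=[CH:2]CCC` in the propyl member and `[CH2:5]=[CH:2]B(OC)OC` in the dimethoxyboryl member; in each, C5 is the methylene end and C2 carries the substituent. The right-hand side holds one molecule, `CCC[C@H:2]1[CH2:6][N:7]2CCC(=O)[N:4]2[CH2:5]1` for the propyl member and `COB(OC)[C@@H:2]1[CH2:6][N:7]2CCC(=O)[N:4]2[CH2:5]1` for the dimethoxyboryl member, with two five-membered rings fused along the bond between the nitrogens. In both reactions the right-hand side has the new bonds C6-C2 and N4-C5. C6-N7 drops to a single bond, C2-C5 drops to a single bond, and the formal charges on N4 and N7 are gone. The one group changed is the group on C2: a propyl group, attached through carbon, in the propyl member, and a dimethoxyboryl group, attached through boron, in the dimethoxyboryl member. On the left-hand side this group sits on the alkene carbon C2, an atom whose bonds change; on the right-hand side it sits on the same atom, now a ring carbon bonded to C5 and C6.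

A reaction energy is, for both members, the difference between the separate, relaxed molecules of the two sides, left-hand side subtracted from right-hand side; at neither level is a structure relaxed again: reactants and products stand as optimised at B3LYP-D3(BJ)/def2-SVP; the four reaction energies are electronic energies, computed for the gas phase; lower means more negative or less positive, and a lower member is named only where the two differ by more than 1.0 kcal/mol.

Taken at B3LYP/def2-SVP, the reaction energy is -36.4 kcal/mol in the propyl member's case and -34.0 kcal/mol in the dimethoxyboryl member's; the two differ by 2.4 kcal/mol, with the propyl member the lower.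

The propyl member has a reaction energy of -42.9 kcal/mol at B3LYP-D3(BJ)/def2-SVP, the dimethoxyboryl member one of -41.3 kcal/mol: a difference of 1.6 kcal/mol, and the propyl member lies lower.

The dimethoxyboryl member's reaction energy less the propyl member's equals the energy of an exchange on paper, in which the dimethoxyboryl member's reaction runs forwards and the propyl member's backwards.

The shifts from B3LYP/def2-SVP to B3LYP-D3(BJ)/def2-SVP are -6.5 kcal/mol (the propyl member) and -7.3 kcal/mol (the dimethoxyboryl member): the difference goes from +2.4 kcal/mol to +1.6 kcal/mol, a change of 0.8 kcal/mol.

For 288 counted pairs from 303 reactions of the class, signs aside, the median is 8.4 kcal/mol for a reaction energy's shift and 0.7 kcal/mol for a difference's change, and 1.4 kcal/mol bounds the change in eight pairs out of ten; ranking is possible at B3LYP/def2-SVP for 199 pairs: at B3LYP-D3(BJ)/def2-SVP the ranking comes out the same in 174, opposite in 2, too close to call in 23; this pair is one of the pairs counted for the class.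

In the case of one more pair from this class, take the difference at B3LYP-D3(BJ)/def2-SVP to be its value at B3LYP/def2-SVP: within 1.4 kcal/mol of that value eight times out of ten; the lower member stays the lower in 174 of 199 pairs that can be ranked; for a single reaction energy the median shift is 8.4 kcal/mol: at least twice a difference's 0.7 kcal/mol; the accuracy of either level is not what these counts test.

This pair's own difference changes by 0.8 kcal/mol between the two settings, within the rule's 1.4 kcal/mol; the ranking is the same both times: the propyl member lies lower at B3LYP/def2-SVP and at B3LYP-D3(BJ)/def2-SVP.

How often such an estimate holds was counted on some computed cases of the class; for further cases it may hold less often.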